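`C[C:3](=O)[N:8](C)/[CH:7]=[N:5]/c1cccc(C#N)c1`

N8 carries a methyl group and an acetyl group. N5 carries a benzene ring with a cyano group in the meta position. C7, which bears one hydrogen, is bonded to both nitrogens. The step as drawn is `C[C:3](=O)[N:8](C)/[CH:7]=[N:5]/c1cccc(C#N)c1>>C[C:3](=O)[N:5](c1cccc(C#N)c1)/[CH:7]=[N:8]/C`. The step drawn here, read from left to right, is a 1,3-shift of an acyl group between the two nitrogens of an amidine.

Which atom is the carbon of the acyl group? It is C3, the carbonyl carbon of the acetyl group. Its neighbours in the reactant are its oxygen, its methyl group and N8.

How are the two nitrogens bonded in the reactant? N8 has three single bonds: to C3, to its methyl group and to C7. N5 has two bonds: a double bond to C7 and a single bond to a carbon of the benzene ring. Each of the two molecules is drawn with no formal charges, and they are isomers.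

Which bonds change? Four bonds change, all among C3, N5, C7 and N8. C3-N5 forms. C3-N8 breaks. N8-C7 rises to a double bond. C7-N5 drops to a single bond.

Which groups are drawn alike on both sides? The carbonyl group keeps its carbon-oxygen double bond, and the acetyl group keeps its methyl group. The hydrogen stays on C7, the methyl group stays on N8 and the benzene ring stays on N5. The cyano group stays on its ring carbon, outside the reacting atoms.

What is new in the product? N5 now bears the acetyl group, and so has three single bonds: to C3, to C7 and to the benzene ring. N8 now bears only its methyl group and its double bond to C7.

Counted from the reactant at its lowest located minimum; in this class one molecule passes through the saddle point; all at B3LYP-D3(BJ)/def2-SVP, geometries and harmonic frequencies too, as an ideal gas at 298.15 K and 1 atm. Added here are the changes in zero-point energy and thermal enthalpy and the entropy term, which is minus the temperature times the change in entropy. This reaction's barrier: 39.1 kcal/mol in electronic energy, 37.0 kcal/mol in free energy; the correction is -2.1 kcal/mol. By itself the entropy term is -0.1 kcal/mol: on one molecule's way to the saddle point, translation and nearly all rotation stay as they were. 59 reactions of the class are counted: their median correction is -1.3 kcal/mol, and four of five run from -2.1 kcal/mol to -0.5 kcal/mol; here it lies at the lower end of that range. For a further reaction of the class: its electronic barrier less 1.3 kcal/mol, margin 0.8 kcal/mol: enough in at least four of five counted reactions. What the median correction gives here, 37.8 kcal/mol, misses the computed 37.0 kcal/mol by 0.8 kcal/mol: inside the margin.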